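The forecaster thought first of the trifluoromethyl group in `[CH2:6]=[NH+:2][CH2-:3].FC(F)(F)[C:1]1=[CH:9]CCCC1>>FC(F)(F)[C@@:1]12CCCC[C@@H:9]1[CH2:3][NH:2][CH2:6]2`.

The step drawn here, read from left to right, is a 1,3-dipolar cycloaddition of an azomethine ylide to an alkene.

The ring that holds the reacting double bond sits under the dipole's middle atom, and the group on that ring's reacting carbon points away from that atom.

What do the structures settle? Partner A is `[CH2:6]=[NH+:2][CH2-:3]`, which bears N2, C3 and C6, and partner B is `FC(F)(F)[C:1]1=[CH:9]CCCC1`, which bears C1 and C9. N2 carries a formal positive charge and C3 a formal negative one. C1 carries the trifluoromethyl group and stands beside C9 in a six-membered carbon ring. Two bonds form, C6-C1 and C3-C9, and a new ring closes through C1, C6, N2, C3 and C9. C1-C9 drops to a single bond, and so does C6-N2.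

Where should the new bonds stand at the transition state? The forecaster reasoned that partner A was electron-rich and that the trifluoromethyl group drew electron density out of the double bond of partner B. The filled orbital of partner A should then reach into the empty orbital of partner B. That empty orbital was expected to have its largest lobe on C9, and C3 was mistakenly taken to be the more nucleophilic end of partner A, whose two ends are in fact equivalent by resonance. C3-C9 should therefore be the shorter forming bond. The forecaster argued that C6-C1 would stay longer because C1 would become quaternary.

How high should the barrier be? The forecaster reasoned that partner A was highly reactive and that the trifluoromethyl group would sharpen the orbital match. It thought that the growing quaternary centre and the entropy of closing a tight ring should push the other way. The forecaster expected the barrier to come from the balance of the two.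

What kind of transition state should that give? The forecaster concluded that such a barrier and a strongly exothermic ring closure would place the transition state early.

What does the calculation find at the saddle point? The path runs in one stage, and the saddle point carries a single imaginary frequency of 290i cm-1.

How long are the new bonds there? The optimised structure has C6-C1 at 2.52 Å at the transition state. The forecast of 2.50 Å for C6-C1 proved 0.02 Å too short, which counts as a hit. The second new bond stands as C3-C9 at 2.44 Å. The forecast of 2.25 Å for C3-C9 proved 0.19 Å too short. The two bonds finish with C6-C1 at 1.56 Å at the product end of the path and C3-C9 at 1.54 Å.

How far have they come in electronic terms? The charges are IAO charges and the bond orders are of Wiberg's kind, in the IAO basis, at B3LYP-D3(BJ)/def2-SVP. The saddle point has a bond order of 0.23 for C6-C1 at the transition state and a bond order of 0.27 for C3-C9. On average the two forming bonds stand at 24% of their change in bond order. With that goes a synchronicity of 0.92 at the transition state. The blind forecast that the transition state would be early holds: the transition state is early.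

Which way does charge move between the partners? The gap from the HOMO of partner B to the LUMO of partner A at B3LYP-D3(BJ)/def2-SVP, 7.4 eV, is larger than the gap from the HOMO of partner A to the LUMO of partner B at B3LYP-D3(BJ)/def2-SVP, 4.0 eV. Partner A has given up 0.16 e of charge at the transition state, and partner B has taken up 0.16 e of charge at the transition state.

Now the energies. The level is ωB97M-V/def2-TZVP//B3LYP-D3(BJ)/def2-SVP in the gas phase, the energies are given in free energy (low modes after Grimme, 1 M) and a barrier is counted from the complex of the two partners, unless something else is named. What does it cost to bend the partners into their shapes at the saddle point? The electronic distortion energy of partner B at B3LYP-D3(BJ)/def2-SVP in the gas phase, 7.8 kcal/mol, is larger than that of partner A, 6.1 kcal/mol. Against that stands an electronic interaction energy of -16.3 kcal/mol between the two distorted partners at the transition state at B3LYP-D3(BJ)/def2-SVP in the gas phase. Across the whole step the calculation has a reaction energy that comes to -57.9 kcal/mol between the minima at the two ends of the path, in free energy (low modes after Grimme, 1 M) at ωB97M-V/def2-TZVP//B3LYP-D3(BJ)/def2-SVP in the gas phase.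

What remains is the height of the climb. The barrier in free energy (low modes after Grimme, 1 M) above the complex of the two partners in the gas phase, always with the saddle point and the minima on both sides as optimised at B3LYP-D3(BJ)/def2-SVP, comes to 7.6 kcal/mol at B3LYP-D3(BJ)/def2-SVP, 10.0 kcal/mol at B3LYP/6-31G(d), 9.0 kcal/mol at B3LYP-D3(BJ)/def2-TZVP, 6.3 kcal/mol at PBE0-D3(BJ)/def2-SVP and 8.5 kcal/mol at ωB97M-V/def2-TZVP. The blind forecast of 10.0 kcal/mol for the barrier in free energy (low modes after Grimme, 1 M) above the complex of the two partners at ωB97M-V/def2-TZVP//B3LYP-D3(BJ)/def2-SVP in the gas phase proved 1.5 kcal/mol too high, which counts as a hit.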